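`C[c:2]1[n:11][n:5][cH:7][n:3][n:4]1.CC(C)[C:1]#[CH:8]`

The reacting carbons of the azine carry a methyl group on C2 and a hydrogen on C7, and each is bonded to two ring nitrogens: N4 and N11 on C2, N3 and N5 on C7. The alkyne has an isopropyl group on C1 and a hydrogen on its terminal carbon, C8. The step as drawn is `C[c:2]1[n:11][n:5][cH:7][n:3][n:4]1.CC(C)[C:1]#[CH:8]>>CC(C)[C:1]1=[CH:8][C@@:2]2(C)[N:11]=[N:5][C@@H:7]1[N:3]=[N:4]2`. The step drawn here, read from left to right, is a Diels-Alder reaction of an azine with an alkyne. The azine is a six-membered ring of four nitrogens and two carbons, with C2 and C7 across from each other. Two bonds form, C2-C8 and C7-C1: the ring carbon with the methyl group joins the terminal alkyne carbon, and the ring carbon with the hydrogen joins the alkyne carbon with the isopropyl group. C8-C1, a triple bond in the alkyne, is a double bond in the product. C2-N4, C2-N11, N3-C7 and N5-C7 each drop to a single bond, and N4-N3 and N11-N5 each rise to a double bond. The product is bridged: C2 and C7 are linked by three bridges of two atoms each, C8 and C1, N4 and N3, N11 and N5. Every barrier is taken from the separated molecules; the structures are the gas-phase ones throughout, and a solvent model is laid on them in single-point calculations; the level is B3LYP-D3(BJ)/def2-SVP throughout, and the kind of energy is electronic. This step has a barrier of 12.8 kcal/mol in a conductor-like polarizable continuum model of acetonitrile and one of 14.8 kcal/mol in the SMD (solvation model based on density) continuum model of acetonitrile; that makes a shift of +2.0 kcal/mol. In the class as counted, 57 steps, the barrier shifts by a median of +2.0 kcal/mol, in eight of ten steps by +1.4 kcal/mol to +2.5 kcal/mol; this step belongs to those counted and lies within that span. As for a further step of this class, the class's rule gives that step's barrier in the SMD model of acetonitrile as the one in the conductor-like model of acetonitrile plus 2.0 kcal/mol, in most cases within 0.6 kcal/mol, the farthest that the span runs from its median; the margin speaks of the shift alone and leaves open whether either model is right. For the step at hand, 12.8 kcal/mol plus 2.0 kcal/mol gives 14.8 kcal/mol, the very value computed in the SMD model of acetonitrile, to the tenth; without the 2.0 kcal/mol of the rule the gap is 2.0 kcal/mol.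

How often such an estimate holds was counted on some computed cases of the class; for further cases it may hold less often.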